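`[N-:3]=[N+:2]=[O:1].CCOC(=O)C[C:9]#[CH:6]`

Bonds to make here are O1-C9 and N3-C6, in `[N-:3]=[N+:2]=[O:1].CCOC(=O)C[C:9]#[CH:6]>>CCOC(=O)C[c:9]1[o:1][n:2][n:3][cH:6]1`. As drawn, from left to right, this step is a 1,3-dipolar cycloaddition of nitrous oxide to an alkyne. The left-hand molecule is nitrous oxide, a chain of three atoms: N3 at one end carries the formal minus charge, N2 in the middle carries the formal plus charge, and O1 at the other end is double-bonded to N2. The other molecule is an ethyl ester with a terminal alkyne in its acid part. C6 is the terminal alkyne carbon and bears one hydrogen. C9 is the inner alkyne carbon and bears a methylene group, and that methylene links to the carbonyl carbon of the ester. O1-N2 drops to a single bond. What is new in the product is a five-membered ring made of O1, N2, N3, C6 and C9, with the old triple bond C9-C6 as one of its ring bonds: C9 now bears O1 and the methylene group, C6 bears N3 and its hydrogen, and the formal charges are gone. Gas phase, electronic energies, barriers from the separated molecules; the geometries come from B3LYP-D3(BJ)/def2-SVP. 22.0 kcal/mol at B3LYP-D3(BJ)/def2-SVP, 28.0 kcal/mol at ωB97M-V/def2-TZVP: this step's barrier moves by +6.0 kcal/mol between the two. In its class 119 steps are computed alike, median move +5.5 kcal/mol; the middle eight tenths reach from +5.1 kcal/mol to +5.8 kcal/mol: this step lies over the upper end of that span. Take what B3LYP-D3(BJ)/def2-SVP gives for the barrier of a next step computed alike, add the class's median, and the result estimates the ωB97M-V/def2-TZVP barrier within an allowance of 0.4 kcal/mol: eight of ten or more of the steps counted came within the allowance. This step's own barriers, 22.0 kcal/mol at B3LYP-D3(BJ)/def2-SVP and 28.0 kcal/mol at ωB97M-V/def2-TZVP, differ by 6.0 kcal/mol; the sum with the median is 27.5 kcal/mol, 0.5 kcal/mol the distance left: outside the allowance. This step belongs to the 119 steps counted.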